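Question: for the addition shown as `COc1ccc([C:3]#[N+:2][CH2-:9])cc1.CS[C:8]#[CH:4]>>COc1ccc([C:3]2=[N:2][CH2:9][CH:4]=[C:8]2SC)cc1`, how high is the barrier, how long are the two forming bonds at the saddle point, and where on the path does that saddle point lie?

The forecaster could see the two drawn reactants, the drawn product and the list of bonds that change; it could see no energy, no length and no bond order. The drawings give this. Partner A is `[CH2-:9][N+:2]#[C:3]c1ccc(OC)cc1`, which bears N2, C3 and C9, and partner B is `[CH:4]#[C:8]SC`, which bears C4 and C8. In partner A the carbon C3 carries the methoxyphenyl ring and is drawn with a triple bond to the positively charged N2, which in turn holds the negatively charged methylene carbon C9. In partner B the carbon C8 carries the methylthio group and C4 is the terminal carbon with one hydrogen. C3-C8 forms and C9-C4 forms, so a five-membered ring closes.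

On the barrier, the forecaster reasoned that the frontier orbitals of partner A would lie high and that its methylene end would be strongly nucleophilic. It reasoned that the electronic part of the barrier should therefore be low. The forecaster thought that the cost in free energy would come mainly from bringing two molecules together. On the lengths, the forecaster expected the contact between the methylene carbon and the unsubstituted alkyne carbon to be the tighter one. The contact between the two substituted carbons was expected to stay longer at the saddle point. On the position, the forecaster argued that a strongly exergonic ring closure should place the saddle point close to the reactants in geometry.

Now the calculation, beginning with geometry. The optimised saddle point has C3-C8 measuring 2.56 Å at the transition state. The forecast of 2.65 Å for C3-C8 came out 0.09 Å too long, which counts as a hit. The other contact appears as C9-C4 measuring 2.40 Å. For this second distance, the forecast of 2.20 Å for C9-C4 came out 0.20 Å too short.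

The next question is how far the bonding has come. On definitions, charges are IAO charges and bond orders are Wiberg bond orders in the IAO basis, at B3LYP-D3(BJ)/def2-SVP. In the computed structure C3-C8 has made 16% of its change in bond order at the transition state, and C9-C4 has made 21% of its change in bond order. Averaged over both, the two forming bonds have made 18% of their change in bond order on average. Regarding the place on the path, the blind forecast that the transition state would be early holds: this is an early transition state.

The energies come last, and their convention needs stating: barriers are counted from the separated molecules; unless something else is named they are given in free energy (low modes after Grimme, 1 atm), in the gas phase, at ωB97M-V/def2-TZVP//B3LYP-D3(BJ)/def2-SVP. The thermodynamic side of the ring closure is a reaction energy of -75.5 kcal/mol in free energy (low modes after Grimme, 1 atm) between the separate, relaxed molecules of the two sides at ωB97M-V/def2-TZVP//B3LYP-D3(BJ)/def2-SVP in the gas phase. The climb to the saddle point comes out as an 18.5 kcal/mol barrier in free energy (low modes after Grimme, 1 atm) above the separated molecules at ωB97M-V/def2-TZVP//B3LYP-D3(BJ)/def2-SVP in the gas phase. As to that height, the blind forecast of 15.0 kcal/mol for the barrier in free energy (low modes after Grimme, 1 atm) above the separated molecules at ωB97M-V/def2-TZVP//B3LYP-D3(BJ)/def2-SVP in the gas phase came out 3.5 kcal/mol too low.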